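`C1OC[C:1]12[O:8][CH2:4]2`

Which bonds have to be made and broken among C1, H4, C4 and O8 in `C1OC[C:1]12[O:8][CH2:4]2>>C1OC[CH:1]1[O+:8]=[CH-:4]`? Steps of two public data sets, computed anew, with the same pattern of forming, breaking and order-changing bonds between the same elements make up its class.

What is the reactant? It holds two rings that share one carbon atom: a four-membered oxetane and a three-membered epoxide. The shared carbon is C1. It bears no hydrogen, and beyond the epoxide it is bonded to the two methylene carbons of the oxetane, which are joined to each other through the ring oxygen. The other two epoxide atoms are O8 and C4. C4 is a methylene carbon with two hydrogens, one of which is called H4 here. O8 has no neighbours beyond C1 and C4.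

What changes at these atoms? One bond forms and two break. C1-H4 forms and C4-H4 breaks, so H4 passes from C4 to C1 in the same step. C4-C1 breaks as well, so the epoxide ring opens between its two carbons. C4-O8 rises to a double bond. O8 stays bonded to C1 on both sides of the arrow, and no bond of the oxetane ring stands among those that change.

What is new in the product `[CH-:4]=[O+:8][CH:1]1COC1`? C1 is now a ring carbon that bears the former H4, and O8 is its link to an open chain of two heavy atoms. O8 carries a positive formal charge. C4 keeps one hydrogen and carries a negative formal charge. The molecule as a whole stays neutral.

Gas phase, electronic energies, barriers from the minimum at the reactant end of the path; the geometries come from B3LYP-D3(BJ)/def2-SVP. -1.6 kcal/mol: by so much this step's barrier moves from M06-2X/def2-TZVP, 81.0 kcal/mol, to ωB97M-V/def2-TZVP, 79.4 kcal/mol. The class's own record, 223 steps computed alike: a median move of -0.8 kcal/mol, eight of ten from -2.2 kcal/mol to -0.2 kcal/mol: this step lies inside that span. For a next step of this class computed alike: add the class's median to the barrier at M06-2X/def2-TZVP and allow for 1.4 kcal/mol: in eight of ten or more of these steps the sum lay that near the barrier at ωB97M-V/def2-TZVP. This step's own sum, 80.2 kcal/mol, misses its barrier at ωB97M-V/def2-TZVP by 0.8 kcal/mol: within the allowance; taken as it is, the barrier at M06-2X/def2-TZVP misses that at ωB97M-V/def2-TZVP by 1.6 kcal/mol; this step is one of the 223 steps counted.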